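Which bonds have to be made and broken in `CC(=O)[C:1]#[N+:8][O-:9].C[C:5]#[C:2]CO>>CC(=O)[c:1]1[n:8][o:9][c:5](C)[c:2]1CO`?

The step drawn here, read from left to right, is a 1,3-dipolar cycloaddition of a nitrile oxide to an alkyne.

Two bonds have to be made, C1-C2 and O9-C5, and no bond has to be broken outright. What gives way are two triple bonds, one in each molecule of the left side. C1-N8 drops to a double bond, and C2-C5 drops to a double bond.

Now for the molecules themselves. The nitrile oxide `CC(=O)[C:1]#[N+:8][O-:9]` is a linear chain of C1, N8 and O9, with a formal positive charge on N8 and a formal negative charge on O9. C1 also bears an acetyl group, attached through its carbonyl carbon. The alkyne `C[C:5]#[C:2]CO` has a methyl group on C5 and a hydroxymethyl group on C2, and neither alkyne carbon bears a hydrogen.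

The right side is a single neutral molecule, the isoxazole `CC(=O)[c:1]1[n:8][o:9][c:5](C)[c:2]1CO`. Its five-membered ring runs C1, N8, O9, C5, C2 and closes back to C1. The ring holds three carbons and a nitrogen bonded directly to an oxygen. Of its atoms, only N8 and O9 carry no substituent, and the formal charges they bore on the left side are gone.

Electronic energies in the gas phase are used throughout; reaction energies are differences between the separate, relaxed molecules of the two sides; only the level of the energy changes: the geometries are those of B3LYP-D3(BJ)/def2-SVP.

For this step the calculation gives a reaction energy of -89.3 kcal/mol at B3LYP-D3(BJ)/def2-SVP and of -82.0 kcal/mol at B3LYP-D3(BJ)/def2-TZVP; that is a shift of +7.3 kcal/mol.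

For this class (231 counted steps), shifts run from +5.4 kcal/mol to +7.7 kcal/mol in eight cases of ten, with a median of +6.5 kcal/mol; this step is among those counted and lies inside that span.

With a further step of this class in hand, its reaction energy at B3LYP-D3(BJ)/def2-SVP plus 6.5 kcal/mol stands for the one at B3LYP-D3(BJ)/def2-TZVP, allowing 1.2 kcal/mol (how far the span above reaches from its median); the margin is on the shift between the two levels alone, not on how accurate either level is.

For this step the rule yields -89.3 kcal/mol plus 6.5 kcal/mol, that is -82.8 kcal/mol; the calculation at B3LYP-D3(BJ)/def2-TZVP has -82.0 kcal/mol, a gap of 0.8 kcal/mol, inside the margin.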